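`Cl[c:5]1[c:10](-[c:6]2[c:8](ccn[cH:1]2)[N:2]([CH2:3]C)CC)[n:7](cn1)-[c:9]1[cH:4]cc(S(=O)(=O)C)cc1`
`c1c[c:20](-[c:15]2nn[c:17](/[CH:18]=C/c3nnc(-c4ccnc(O)c4)o3)[n:19]2-[c:12]2[cH:16]ccc[c:14]2Cl)ccc1F`

In an exam answer the first task is to read the neighbours of each moving bond. The bond C6-C10 of `Cl[c:5]1[c:10](-[c:6]2[c:8](ccn[cH:1]2)[N:2]([CH2:3]C)CC)[n:7](cn1)-[c:9]1[cH:4]cc(S(=O)(=O)C)cc1`, compound P, joins a pyridine ring to an imidazole ring. Next to the axis of compound P, C8 bears a nitrogen substituent, C1 bears a hydrogen, C5 bears a chlorine and N7 bears an aryl ring. The bond N19-C12 of `c1c[c:20](-[c:15]2nn[c:17](/[CH:18]=C/c3nnc(-c4ccnc(O)c4)o3)[n:19]2-[c:12]2[cH:16]ccc[c:14]2Cl)ccc1F`, compound Q, joins a triazole ring to a chlorinated benzene ring. Around N19-C12 of compound Q, C15 bears an aryl ring, C17 bears an alkene or imine carbon, C16 bears a hydrogen and C14 bears a chlorine. Both geometries and energies were computed with a neural network potential named OrbMol v2. Both axes link an azole ring to a six-atom aromatic ring, and both have a chlorine and a hydrogen among the neighbours. In compound P the chlorine and the hydrogen sit on opposite rings, and the axis links carbon to carbon; in compound Q both sit on the benzene ring, and the axis starts at a ring nitrogen. The step, each time, is the passage of two linked aromatic rings through one plane. Going through the plane brings C8 of compound P past N7 and C1 past C5. The twist of one ring against the other of compound P moves from about 60° through 12° in the transition structure to about 60°. Atom C8 carries a diethylamino group through N2, and N7 carries a phenyl ring through C9, with a methylsulfonyl group at its para position. A turn about N2-C8 of compound P comes with the motion, and the group joined through N7-C9 of compound P turns as well. Atom H3 sits on a methylene carbon of an ethyl group, and H4 sits on an ortho carbon of the phenyl ring. On the edge where C8 of compound P faces N7, the closest contact at the transition state is H3···H4 at 2.64 Å. The potential imitates ωB97M-V in def2-TZVPD. Going through the plane brings C17 of compound Q past C16 and C15 past C14. The twist of one ring against the other of compound Q is about 70° before the turn, 10° at the saddle point and about 70° after the turn. Atom C17 carries an alkene through C18, and C15 carries a fluorophenyl ring through C20. The group joined through C18-C17 of compound Q turns as well, and the group joined through C15-C20 of compound Q turns as well. Atom H18 sits on alkene carbon C18, and H16 sits on C16 of the benzene ring. Where C17 of compound Q passes C16, the nearest approach is H18···H16 at 2.05 Å. Numbers mean gas-phase electronic energy, measured from the starting minimum. Crossing the plane takes a climb of 23.2 kcal/mol to the saddle point for compound P and a 29.3 kcal/mol barrier for compound Q. One starting conformer of each molecule was followed. The end of compound P lies 5.7 kcal/mol above the start. Each molecule has a single located transition state here, and more may exist. The end minus the start of compound Q is 0.0 kcal/mol, too little to call one the lower. Compound Q has the higher barrier, 6.1 kcal/mol above that of compound P. Away from the axis, compound P carries a methylsulfonylphenyl ring on N7, and compound Q carries an oxadiazole ring and a hydroxypyridine ring beyond its alkene. The molecules differ in more than the groups beside the axis.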